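`CC[CH:8]=[N+:3]=[N-:5].C[C:2]([N+](=O)[O-])=[CH2:7]`

Five atoms make up the ring in which the bonds change: C8, N3 and N5 from one molecule, C2 and C7 from the other. The first molecule is `CC[CH:8]=[N+:3]=[N-:5]`, a chain in which C8 carries an ethyl group and a hydrogen, N3 is drawn with a positive formal charge and the terminal N5 with a negative one. The second is `C[C:2]([N+](=O)[O-])=[CH2:7]`, whose C2 bears a methyl group and a nitro group, while C7 is a plain methylene end.

Which bonds have to change to reach `CC[C@H:8]1[N:3]=[N:5][C@:2](C)([N+](=O)[O-])[CH2:7]1`? Two bonds form: C8-C7 is a new bond between the two carbon ends, and N5-C2 is a new bond between the terminal nitrogen and the carbon that holds the nitro group. Inside the ring, C8-N3 drops to a single bond and C7-C2 drops to a single bond. The product is a ring of five atoms as drawn, with N3 and N5 joined by a double bond.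

Three things are open. Do the two new bonds close side by side, or one after the other? Where on the path does the transition state lie? How high is the barrier?

Two conventions are needed to follow the path. For all that concerns bonding, the bond orders are of Wiberg's kind, in the IAO basis and the charges are IAO charges. For the energies, unless something else is named, an energy here is an electronic energy at B3LYP-D3(BJ)/def2-SVP in the gas phase, and a barrier is counted from the complex of the two partners.

The place to start is the reactant end of the path, and the thing to look at is the two gaps across which the partners face each other. In the calculation, 3% into the stretch of the path in which the bonds change, the electronic energy at B3LYP-D3(BJ)/def2-SVP in the gas phase stands at 3.6 kcal/mol above the complex of the two partners; C8-C7 is 2.61 Å long (bond order 0.09), N5-C2 is 2.77 Å long (0.04).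

Where does the top of the profile come? According to the computed path, the transition state comes at 34% of the stretch of the path in which the bonds change.

How high is that top? The path's own profile has a barrier in electronic energy above the complex of the two partners at B3LYP-D3(BJ)/def2-SVP in the gas phase that comes to 8.9 kcal/mol. A single-point energy on the same geometries yields a barrier in electronic energy above the complex of the two partners at ωB97M-V/def2-TZVP//B3LYP-D3(BJ)/def2-SVP in the gas phase that comes to 10.9 kcal/mol.

Beyond the top, the same two contacts are worth a second look, the carbon-carbon one beside the nitrogen-carbon one, along with the energy. On the product side, 74% into the stretch of the path in which the bonds change, the electronic energy at B3LYP-D3(BJ)/def2-SVP in the gas phase stands at 12.2 kcal/mol below the complex of the two partners; C8-C7 is 1.63 Å long (bond order 0.92), N5-C2 is 2.05 Å long (0.57).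

That leaves the question of sequence for the two new bonds. Followed from one end to the other, along the path C8-C7 changes before N5-C2.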